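`C[C@:3]12[CH:2]=[CH:6][C@H:4]([O:10][C:11]1=O)[C:1](c1cccs1)=[CH:7]2`

Let us start with what sits around the two bonds that must go. C3 carries a methyl group and is tied to the carbonyl carbon C11. C4 carries a hydrogen and the bridging oxygen O10, and its neighbour C1 bears the thienyl group. In the six-membered carbocycle, C2 is double-bonded to C6 and C1 to C7. The reaction we have on the board is `C[C@:3]12[CH:2]=[CH:6][C@H:4]([O:10][C:11]1=O)[C:1](c1cccs1)=[CH:7]2>>C[c:3]1[cH:2][cH:6][cH:4][c:1](-c2cccs2)[cH:7]1.O=[C:11]=[O:10]`. C3-C11 and C4-O10 break, and C11 and O10 leave as carbon dioxide. As drawn, from left to right, this step is a retro-Diels-Alder loss of carbon dioxide from the bicyclic adduct of a 2-pyrone and an alkyne.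

What can we say about this from the structures alone? The forecaster pictured one cyclic pericyclic event, with both bonds lengthening and C4-O10 going somewhat ahead of C3-C11. It reasoned that the thienyl group should stabilise a developing charge separation, and that this would lower the barrier slightly. For the overall energy, the forecaster expected two strong gains: the new aromatic ring and the very stable carbon dioxide molecule. It reasoned that the loss of one carbon-carbon and one carbon-oxygen single bond would stand against them. It concluded that the step should run downhill in electronic energy.

Now we need a convention for the energies on this board: unless something else is named, an energy here is an electronic energy at ωB97M-V/def2-TZVP on geometries from B3LYP-D3(BJ)/def2-SVP in the gas phase, and a barrier is counted from the reactant at its lowest located minimum. For the saddle point we then write down a barrier in electronic energy above the reactant at its lowest located minimum at ωB97M-V/def2-TZVP//B3LYP-D3(BJ)/def2-SVP in the gas phase that comes to 20.4 kcal/mol. The blind forecast of 27.0 kcal/mol for the barrier in electronic energy above the reactant at its lowest located minimum at ωB97M-V/def2-TZVP//B3LYP-D3(BJ)/def2-SVP in the gas phase lies 6.6 kcal/mol over the calculated value.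

What does this barrier look like in other kinds of energy? Zero-point energy is the vibrational energy that a molecule keeps even at absolute zero. With that term included, we have a barrier in electronic energy with zero-point energy above the reactant at its lowest located minimum at ωB97M-V/def2-TZVP//B3LYP-D3(BJ)/def2-SVP in the gas phase that comes to 18.6 kcal/mol. Enthalpy comes next, with a barrier in enthalpy above the reactant at its lowest located minimum at ωB97M-V/def2-TZVP//B3LYP-D3(BJ)/def2-SVP in the gas phase that comes to 18.8 kcal/mol. Moving on to free energy, we reach a barrier in free energy (harmonic, 1 atm) above the reactant at its lowest located minimum at ωB97M-V/def2-TZVP//B3LYP-D3(BJ)/def2-SVP in the gas phase that comes to 18.2 kcal/mol. Treating the low modes differently, we note a barrier in free energy (low modes after Grimme, 1 atm) above the reactant at its lowest located minimum at ωB97M-V/def2-TZVP//B3LYP-D3(BJ)/def2-SVP in the gas phase that comes to 18.3 kcal/mol. Then we switch the standard state, and the harmonic treatment gives a barrier in free energy (harmonic, 1 M) above the reactant at its lowest located minimum at ωB97M-V/def2-TZVP//B3LYP-D3(BJ)/def2-SVP in the gas phase that comes to 18.2 kcal/mol. With the low modes treated as before, we note a barrier in free energy (low modes after Grimme, 1 M) above the reactant at its lowest located minimum at ωB97M-V/def2-TZVP//B3LYP-D3(BJ)/def2-SVP in the gas phase that comes to 18.3 kcal/mol.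

Now we keep the geometries and change the method. The barrier in electronic energy above the reactant at its lowest located minimum in the gas phase, always with the saddle point and the minima on both sides as optimised at B3LYP-D3(BJ)/def2-SVP, comes to 15.6 kcal/mol at B3LYP-D3(BJ)/def2-SVP, 15.3 kcal/mol at B3LYP/6-31G(d), 19.0 kcal/mol at ωB97X-D/6-311+G(d,p), 19.3 kcal/mol at ωB97X-D/def2-TZVP and 20.4 kcal/mol at ωB97M-V/def2-TZVP. We begin at the geometry's own level: going from B3LYP-D3(BJ)/def2-SVP to B3LYP/6-31G(d)//B3LYP-D3(BJ)/def2-SVP, in electronic energy in the gas phase, moves the barrier, counted from the reactant at its lowest located minimum, by 0.3 kcal/mol, which counts as about the same. From that same starting point, going from B3LYP-D3(BJ)/def2-SVP to ωB97X-D/6-311+G(d,p)//B3LYP-D3(BJ)/def2-SVP, in electronic energy in the gas phase, raises the barrier, counted from the reactant at its lowest located minimum, by 3.4 kcal/mol. Likewise, going from B3LYP-D3(BJ)/def2-SVP to ωB97X-D/def2-TZVP//B3LYP-D3(BJ)/def2-SVP, in electronic energy in the gas phase, raises the barrier, counted from the reactant at its lowest located minimum, by 3.7 kcal/mol.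

Where does the step lead? The path ends with a reaction energy of -45.9 kcal/mol in electronic energy between the minima at the two ends of the path at ωB97M-V/def2-TZVP//B3LYP-D3(BJ)/def2-SVP in the gas phase. The geometry's own level gives a reaction energy of -51.2 kcal/mol in electronic energy between the minima at the two ends of the path at B3LYP-D3(BJ)/def2-SVP in the gas phase. The separated products give a reaction energy of -42.2 kcal/mol in electronic energy between the separate, relaxed molecules of the two sides at ωB97M-V/def2-TZVP//B3LYP-D3(BJ)/def2-SVP in the gas phase. The blind forecast of -42.0 kcal/mol for the reaction energy in electronic energy between the separate, relaxed molecules of the two sides at ωB97M-V/def2-TZVP//B3LYP-D3(BJ)/def2-SVP in the gas phase lies 0.2 kcal/mol over the calculated value and counts as a hit.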